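Start with what you can read off the drawing, the groups that sit on and next to the reacting atoms: `C[S@:1](=[O:4])[CH2:8][CH2:9]c1ccc(Br)cc1>>C[S:1][OH:4].Brc1ccc([CH:9]=[CH2:8])cc1`. The step drawn here, read from left to right, is a sulfoxide syn elimination. What do you see on the left? There is one molecule, the sulfoxide `C[S@:1](=[O:4])[CH2:8][CH2:9]c1ccc(Br)cc1`. Its sulfur, S1, carries three groups: a methyl group, the oxygen O4 by a double bond, and the methylene carbon C8. Sulfur is also drawn with a defined configuration. Next to C8 stands C9, the second carbon of the chain, and C9 carries two hydrogens, one of them named H9, and a benzene ring. That ring has six carbons and holds a bromine atom opposite the point where C9 joins it. The chain between sulfur and ring is therefore two carbons long, with C8 on the sulfur and C9 on the ring.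

Which bonds change? Take H9 to begin with. It sits on C9, and the oxygen O4 takes it up: the H9-C9 bond breaks and the new H9-O4 bond forms. And what happens at the sulfur? The C8-S1 bond breaks as well. Then C9-C8 rises to a double bond, and S1-O4 drops to a single bond. One reactant has become two molecules. On the right you have `C[S:1][OH:4]`, in which S1 now bears the methyl group and a hydroxyl group made of O4 and the former H9, and `C=Cc1ccc(Br)cc1`, in which the bromine-bearing ring now carries a vinyl group.

The geometries come from B3LYP-D3(BJ)/def2-SVP; the barriers, electronic energies in the gas phase, count from the reactant at its lowest located minimum. At M06-2X/def2-TZVP this step's barrier is 32.7 kcal/mol, at ωB97M-V/def2-TZVP 34.5 kcal/mol: a move by +1.8 kcal/mol. In its class, 48 steps computed alike, the same change comes to +1.6 kcal/mol in the median and to between +1.1 kcal/mol and +1.8 kcal/mol in eight of ten: this step lies at the upper edge of that span. Add the class's median to a barrier at M06-2X/def2-TZVP: in eight of ten or more of these steps the sum lay within 0.5 kcal/mol of the barrier at ωB97M-V/def2-TZVP; on a next step of the class allow for as much. For this step too the sum came within the allowance: 34.3 kcal/mol, 0.2 kcal/mol from its barrier at ωB97M-V/def2-TZVP; taken as it is, the barrier at M06-2X/def2-TZVP misses that at ωB97M-V/def2-TZVP by 1.8 kcal/mol; this step is one of the 48 steps counted.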